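Selenoxide pair, notes for later. Start with the reactant as drawn: `C[Se@:4](=[O:7])[C:3](C)(CCC(F)F)[CH3:10]`. Se4 carries a methyl group and the doubly bonded O7, and its third neighbour is C3. C3 holds no hydrogen of its own: besides Se4 it has two methyl groups and a chain of two methylene units that ends in a difluoromethyl carbon. So the hydrogens on the carbons next to C3 come in two kinds: methyl hydrogens and the hydrogens of the chain methylene bonded to C3. The two fluorines sit on the far end of that chain.

The fork is a choice of hydrogen, with the same kinds of bonds changing on both sides. The methyl hydrogen path: `C[Se@:4](=[O:7])[C:3](C)(CCC(F)F)[CH3:10]>>C[Se:4][OH:7].C[C:3](CCC(F)F)=[CH2:10]`. Here H10-O7 forms, H10-C10 breaks, C3-Se4 breaks, Se4-O7 drops to a single bond and C10-C3 rises to a double bond. C10 is one of the methyl carbons on C3. The methylene hydrogen path: `C[Se@@:4](=[O:7])[C:3](C)(C)[CH2:2]CC(F)F>>C[Se:4][OH:7].C[C:3](C)=[CH:2]CC(F)F`. Here H2-O7 forms, H2-C2 breaks, C3-Se4 breaks, Se4-O7 drops to a single bond and C2-C3 rises to a double bond. C2 is the chain methylene bonded to C3. The reactants drawn for the two paths are mirror images, but the hand at Se4 is arbitrary: either enantiomer can take either path. Both paths give `C[Se:4][OH:7]`, with the methyl group still on Se4 and the moved hydrogen on O7. The alkenes differ: `[CH2:10]=[C:3](C)CCC(F)F` has a methylene end, with one methyl group and the chain on C3, while `C[C:3](C)=[CH:2]CC(F)F` has both methyl groups on C3 and the chain on C2.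

The forecaster reasoned that the methyl hydrogen path would cost nothing in eclipsing. It thought that the three methyl hydrogens could rotate freely to present one to O7. The forecaster reasoned that the methylene hydrogen path would force the chain to eclipse a methyl group. The forecaster argued that the more substituted alkene and the inductive pull of the difluoro group would help the methylene hydrogen path a little. The forecaster judged that the eclipsing would outweigh both gains, and that the methyl hydrogen path should have the lower barrier.

The level is ωB97M-V/def2-TZVP//B3LYP-D3(BJ)/def2-SVP in the gas phase, the energies are given in electronic energy and a barrier is counted from the reactant at its lowest located minimum, unless something else is named. On the barriers, the blind forecast that the methyl hydrogen path would have the lower barrier does not hold: the barrier in electronic energy above the reactant at its lowest located minimum at ωB97M-V/def2-TZVP//B3LYP-D3(BJ)/def2-SVP in the gas phase on the methyl hydrogen path, 24.4 kcal/mol, and that on the methylene hydrogen path, 23.7 kcal/mol, are about the same. As a gap, the barrier in electronic energy above the reactant at its lowest located minimum at ωB97M-V/def2-TZVP//B3LYP-D3(BJ)/def2-SVP in the gas phase of the methylene hydrogen path and that of the methyl hydrogen path lie 0.7 kcal/mol apart, which counts as about the same. The methylene hydrogen path and the methyl hydrogen path lie too close to name a winner.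

What do the two saddle points look like? Each path moves one hydrogen from carbon to O7 while C3-Se4 breaks, and those are the bonds to ask about. For what comes next, by bond order is meant the Wiberg bond order in the IAO basis, by charge the IAO charge, at B3LYP-D3(BJ)/def2-SVP. On the place along the path, the transition state is central in both paths. Take the methyl hydrogen path: at the transition state of the methyl hydrogen path, H10-C10 and H10-O7 are about equally far along, and C3-Se4 and H10-C10 are about equally far along at the transition state of the methyl hydrogen path. For the hydrogen in transit on the other side, at the transition state of the methylene hydrogen path, H2-C2 and H2-O7 are about equally far along. Side by side, the two paths are about the same in the mean share of their change in bond order that the three forming and breaking bonds have made, the charge on C3, the charge on Se4, the charge on O7 and the synchronicity, all at the transition state.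

The atoms that differ between the paths are the moving hydrogen and the carbon it leaves, a methyl carbon in one case and the chain methylene in the other. The methyl hydrogen path shows H10 with a charge of 0.23 e at the transition state of the methyl hydrogen path and C10 with a charge of -0.44 e. The methylene hydrogen path shows H2 with a charge of 0.22 e at the transition state of the methylene hydrogen path and C2 with a charge of -0.29 e.

Now the two product sides, with the molecules apart. The reaction energy in electronic energy between the separate, relaxed molecules of the two sides at ωB97M-V/def2-TZVP//B3LYP-D3(BJ)/def2-SVP in the gas phase on the methyl hydrogen path, 0.8 kcal/mol, and that on the methylene hydrogen path, -0.2 kcal/mol, are about the same. One more look at the barriers: the barrier in electronic energy above the reactant at its lowest located minimum at B3LYP-D3(BJ)/def2-SVP in the gas phase on the methyl hydrogen path, 17.9 kcal/mol, and that on the methylene hydrogen path, 17.1 kcal/mol, are about the same.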